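How high is the barrier of this step, and what does its transition state look like?

Let us begin with what the forecaster could see, and what not. The forecaster could see the structures and the bonds that change, and it could see no number of the calculation. The step as drawn is `CC(C)(C)O[C:8](=[CH2:2])[CH2:4][O:5][S@:6](C)=O>>CC(C)(C)O[C:8]([CH2:2][S@@:6](C)(=O)=[O:5])=[CH2:4]`. As drawn, from left to right, this step is a [2,3] rearrangement of an allyl sulfinate to an allyl sulfone.

Read the reactant from the left. C8 carries the tert-butoxy group and is double-bonded to C2. C8 is also joined to C4, and C4 holds O5, which is bonded to S6. S6 carries a methyl group and a second oxygen. In the product, C2 is bonded to S6, and C8 is double-bonded to C4. So C2-S6 forms and C4-O5 breaks, C2-C8 drops to a single bond, C8-C4 rises to a double bond and O5-S6 gains double-bond character. The reacting atoms C2, C8, C4, O5 and S6 form a ring of five atoms at the transition state.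

The forecaster reasoned that the tert-butoxy group on C8 would make C2 nucleophilic toward the sulfur atom. It argued that the same group would stabilize a positive charge developing at C8. The forecaster assumed that the sulfone would be much more stable than the sulfinate ester. It concluded that these effects should keep the barrier down. The forecaster reasoned that a downhill step with an activated nucleophile should have an early transition state. It pictured C2-S6 as still long at that point, and it pictured C4-O5 as only moderately stretched.

Now to the calculation, starting with the geometry of the two bonds that the step is about. At the close of the path the sulfone has C2-S6 measuring 1.84 Å at the product end of the path, and the optimised transition state has C2-S6 measuring 2.60 Å at the transition state. The forecast of 2.45 Å for C2-S6 is 0.15 Å shorter than the calculated value and counts as a hit. Now the breaking bond: the reactant has C4-O5 measuring 1.43 Å at the reactant end of the path, and the transition state has C4-O5 measuring 2.17 Å at the transition state. The forecast of 1.95 Å for C4-O5 is 0.22 Å shorter than the calculated value.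

How far has each bond come by then? The charges are IAO charges and the bond orders are of Wiberg's kind, in the IAO basis, at B3LYP-D3(BJ)/def2-SVP. For the charges, the reactant has O5 with a charge of -0.57 e at the reactant end of the path, and the transition state has O5 with a charge of -0.77 e at the transition state. On the sulfur side, the reactant has S6 with a charge of 1.24 e at the reactant end of the path, and the transition state has S6 with a charge of 1.44 e at the transition state. Turning to the bonds themselves, the transition state has C2-S6 with a bond order of 0.19 and C4-O5 with a bond order of 0.31. The rest of the ring shows C8-C4 with a bond order of 1.38, O5-S6 with a bond order of 1.04 and C2-C8 with a bond order of 1.42. Put on a scale from reactant to product, C2-S6 stands at 25% of its change in bond order, and C4-O5 stands at 67% of its change in bond order. On average the two forming and breaking bonds stand at 46% of their change in bond order. The blind forecast that the transition state would be early does not hold: the transition state is central. As for the course of the path, the path has a single stage, and along the path C2-S6 lags behind C4-O5.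

That leaves the energies you asked about. The level is ωB97M-V/def2-TZVP//B3LYP-D3(BJ)/def2-SVP in the gas phase and the energies are given in electronic energy, unless something else is named; a barrier is counted from the minimum at the reactant end of the path. The rearrangement as a whole comes with a reaction energy in electronic energy between the minima at the two ends of the path at ωB97M-V/def2-TZVP//B3LYP-D3(BJ)/def2-SVP in the gas phase that comes to -7.9 kcal/mol. For the climb to the saddle point, keeping the structures of the saddle point and of the minima on both sides as B3LYP-D3(BJ)/def2-SVP gave them, the barrier in electronic energy above the minimum at the reactant end of the path in the gas phase is 40.1 kcal/mol at B3LYP-D3(BJ)/def2-SVP, 32.6 kcal/mol at B3LYP-D3(BJ)/def2-TZVP, 48.5 kcal/mol at M06-2X/6-31G(d), 47.3 kcal/mol at ωB97X-D/def2-SVP and 42.0 kcal/mol at ωB97M-V/def2-TZVP. The blind forecast of 21.0 kcal/mol for the barrier in electronic energy above the minimum at the reactant end of the path at ωB97M-V/def2-TZVP//B3LYP-D3(BJ)/def2-SVP in the gas phase lies 21.0 kcal/mol under the calculated value.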